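The forecaster had the two structures, the list of bonds that change and the question in front of it. What it could not see was any number from the calculation. The step as drawn is `CO[C:6]1=[CH:2][C:3](=O)[C@H:4]1C(F)F>>CO/[C:6]([CH:2]=[C:3]=O)=[CH:4]\C(F)F`. The step drawn here, read from left to right, is an electrocyclic ring opening of a cyclobutenone to a vinylketene.

Start with the drawing. The starting material is a four-membered ring with a ketone in it. C3 carries the carbonyl oxygen, C6 carries the methoxy group, and C4 carries the difluoromethyl group and one hydrogen. C3-C4 breaks, and the ring is gone. C3-C2 rises to a double bond, so C3 ends up in the ketene unit, joined only to C2 and its oxygen. C6-C4 rises to a double bond as well, and C2-C6 drops to a single bond.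

The forecaster reasoned that the methoxy oxygen on C6 would donate less in the product, so the opening should get no special push from it. The forecaster thought the difluoromethyl group on C4 would do little to the barrier. It expected a barrier ordinary for a substituted cyclobutenone. The forecaster pictured C3-C4 stretched past a normal single bond at the transition state, with the new pi system only part built. It expected the ketene end to be partly straightened by then. The forecaster expected the transition state to lie in the middle of the path, with the ring still largely intact and the product shape not yet reached.

Now the calculation, and the bond that goes. The optimised structures have a C3-C4 distance of 1.58 Å at the reactant end of the path and a C3-C4 distance of 2.15 Å at the transition state. The forecast of 2.05 Å for C3-C4 is 0.10 Å shorter than the calculated value and counts as a hit.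

Next come the electrons around the ring. For what follows, bond orders are Wiberg bond orders in the IAO basis and charges are IAO charges, at B3LYP-D3(BJ)/def2-SVP. C3, which keeps its oxygen, has 0.37 e on C3 at the reactant end of the path and then 0.42 e on C3 at the transition state. At the other end of the bond that goes, the calculation has -0.21 e on C4 at the reactant end of the path and then -0.31 e on C4 at the transition state.

How far have the four bonds come at the saddle point? The two at the ketene end of the molecule stand at a C3-C4 bond order of 0.38 and a C3-C2 bond order of 1.36. The remaining pair stands at a C6-C4 bond order of 1.25 and a C2-C6 bond order of 1.30. Along the path the bonds change in one stage. C3-C4 has made 59% of its change in bond order at the transition state. The blind forecast that the transition state would be central holds: this is a central transition state.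

That leaves the energy, which is what a chemist planning to use this opening wants to see. Unless something else is named, an energy here is an electronic energy at M06-2X/def2-TZVP on geometries from B3LYP-D3(BJ)/def2-SVP in the gas phase, and a barrier is counted from the reactant at its lowest located minimum. The step carries a 4.3 kcal/mol reaction energy in electronic energy between the separate, relaxed molecules of the two sides at M06-2X/def2-TZVP//B3LYP-D3(BJ)/def2-SVP in the gas phase.

A surrounding medium is the next thing to try. Going from the gas phase to the SMD (solvation model based on density) continuum model of acetonitrile at B3LYP-D3(BJ)/def2-SVP, in electronic energy, raises the barrier, counted from the reactant at its lowest located minimum, by 1.1 kcal/mol. At the other end of the polarity scale, going from the gas phase to the SMD (solvation model based on density) continuum model of toluene at B3LYP-D3(BJ)/def2-SVP, in electronic energy, moves the barrier, counted from the reactant at its lowest located minimum, by 1.0 kcal/mol, which counts as about the same.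

Last comes the height of the climb across the methods. Here, with the saddle point and the minima on both sides kept as optimised at B3LYP-D3(BJ)/def2-SVP, the barrier in electronic energy above the reactant at its lowest located minimum in the gas phase comes to 23.9 kcal/mol at B3LYP-D3(BJ)/def2-SVP, 24.4 kcal/mol at B3LYP/6-31G(d), 26.3 kcal/mol at M06-2X/6-311+G(d,p), 27.2 kcal/mol at ωB97X-D/6-311+G(d,p) and 26.1 kcal/mol at M06-2X/def2-TZVP. The blind forecast of 26.0 kcal/mol for the barrier in electronic energy above the reactant at its lowest located minimum at M06-2X/def2-TZVP//B3LYP-D3(BJ)/def2-SVP in the gas phase lies 0.1 kcal/mol under the calculated value and counts as a hit.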